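B: How high a barrier separates the two ends of this step: `CCC/[C:4](=[C:3](\C)[CH-:6][N+:9](C)=[CH2:7])[CH3:5]>>CCC[C:4](/[C:3](C)=[CH:6]\[N:9](C)[CH3:7])=[CH2:5]`?

A: Read the drawing. H5 sits on C5, and C5 is a methyl carbon on C4. H5 has to end up on C7, the methylene carbon joined to N9. So H5-C5 breaks and H5-C7 forms.

B: And the rest of the skeleton?

A: C5-C4 rises to a double bond and C3-C6 rises to a double bond. C4-C3 drops to a single bond and N9-C7 drops to a single bond.

A: The step drawn here, read from left to right, is a [1,6] shift of hydrogen from a methyl group, cis to the dipole on the far carbon of the vinyl group, to the methylene end of a vinyl azomethine ylide, giving an N-methyl-1-aminodiene.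

B: What else sits next to the reacting atoms?

A: C4 carries the propyl chain, C3 a methyl group, N9 a methyl group.

B: How long are the two bonds to H5 at the saddle point?

A: The optimised structure has lengths of 1.54 Å for H5-C7 and 1.27 Å for H5-C5 at the transition state and a single imaginary frequency of 813i cm-1.

B: Which of the two has come further?

A: Charges are IAO charges and bond orders are Wiberg bond orders in the IAO basis, at B3LYP-D3(BJ)/def2-SVP. On that scale, H5-C7 stands at 33% of its change in bond order at the transition state, and H5-C5 stands at 34% of its change in bond order. At the transition state, H5-C5 and H5-C7 are about equally far along.

B: Does H5 pick up charge in transit?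

A: The calculation has H5 with a charge of 0.13 e at the reactant end of the path and H5 with a charge of 0.13 e at the transition state.

B: Where does the saddle point lie between the two ends, and how many stages does the path take?

A: The transition state is early, and the path runs in one stage.

B: Back to my question, then: how high?

A: The level is M06-2X/def2-TZVP//B3LYP-D3(BJ)/def2-SVP in the gas phase, the energies are given in electronic energy and a barrier is counted from the minimum at the reactant end of the path, unless something else is named. The climb comes out as a 6.6 kcal/mol barrier in electronic energy above the minimum at the reactant end of the path at M06-2X/def2-TZVP//B3LYP-D3(BJ)/def2-SVP in the gas phase.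

B: And where does the step end?

A: It ends with a -25.4 kcal/mol reaction energy in electronic energy between the minima at the two ends of the path at M06-2X/def2-TZVP//B3LYP-D3(BJ)/def2-SVP in the gas phase.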